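What sits at the reacting atoms, as drawn: `c1ccc([Se:2]c2ccccn2)nc1.C[C:5](=[O:9])[O:3][OH:6]>>c1ccc([Se:2](c2ccccn2)=[O:6])nc1.C[C:5]([OH:9])=[O:3]`. As drawn, from left to right, this step is an oxidation of a selenide to the selenoxide by a peracid.

Left side, selenide `c1ccc([Se:2]c2ccccn2)nc1`: Se2 has exactly two bonds, one to each of two pyridine rings. A pyridine ring here has six ring atoms, one of them nitrogen. At both rings, the carbon bound to Se2 has the ring nitrogen as its direct neighbour. Selenium carries no oxygen yet, and there is no hydrogen on it.

Left side, peracid `C[C:5](=[O:9])[O:3][OH:6]`: C5 carries a methyl group, a double bond to O9 and a single bond to O3. O3 is linked to O6 through the peroxide bond, O6-O3, and O6 bears H6 as the acidic hydrogen. Note that O6 and O9 are the two ends that matter here: O6 is the terminal oxygen of the peroxide, O9 the carbonyl oxygen on C5.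

Right side, selenoxide `[O:6]=[Se:2](c1ccccn1)c1ccccn1`: Se2 bears the two pyridine rings and a double bond to O6. Right side, acetic acid `C[C:5](=[O:3])[OH:9]`: C5 carries the methyl group, and O9 now bears the former H6.

Bond book-keeping: Se2-O6 and H6-O9 are the new bonds, and O6-H6 and O6-O3 are gone. O6 passes from O3 to Se2. H6 passes from O6 to O9. On the acid fragment, O3-C5 rises to a double bond, and C5-O9 drops to a single bond.

The geometries come from B3LYP-D3(BJ)/def2-SVP and stay the same at both levels; by reaction energy is meant the difference between the separate, relaxed molecules of the two sides; the comparison is of electronic energies in the gas phase. At B3LYP-D3(BJ)/def2-SVP this step's reaction energy is -24.3 kcal/mol; at ωB97M-V/def2-TZVP it is -30.7 kcal/mol, a shift of -6.4 kcal/mol. Within the class, over 36 counted steps, the shift has a median of -5.4 kcal/mol, eight of ten from -6.0 kcal/mol to -4.1 kcal/mol; this step is among those counted and lies under that span. For a further step in this class, take 5.4 kcal/mol off its reaction energy at B3LYP-D3(BJ)/def2-SVP to estimate the one at ωB97M-V/def2-TZVP, allowing 1.3 kcal/mol, as far as that span reaches from the median; what the margin covers is the shift's spread among the counted steps, not the error of either level. Worked on this step, -24.3 kcal/mol less 5.4 kcal/mol makes -29.7 kcal/mol; the value computed at ωB97M-V/def2-TZVP is -30.7 kcal/mol; the difference, 1.0 kcal/mol, is inside the margin; a step beyond the span's end nearer the median can still lie inside the margin, which is the span's longer side.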